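Exam question: follow the step `CC[C:1](C)=[N+:8]=[N-:6].FC(F)(F)C[C:2]#[CH:7]>>CC[C@:1]1(C)[N:8]=[N:6][CH:7]=[C:2]1CC(F)(F)F` along its path, and state where the transition state lies and how high the barrier stands.

At the reactant end stand the two partners, `CC[C:1](C)=[N+:8]=[N-:6]` and `FC(F)(F)C[C:2]#[CH:7]`. The step drawn here, read from left to right, is a 1,3-dipolar cycloaddition of a diazo compound to an alkyne.

In the diazo partner, C1 carries a methyl group and an ethyl group and is doubly bonded to N8. N8 bears a formal positive charge and is doubly bonded to the terminal N6, which bears a formal negative charge. In the alkyne partner, C2 and C7 are the two ends of a triple bond. C7 is the terminal carbon and carries one hydrogen, while C2 carries a methylene group, and that group carries a trifluoromethyl group.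

The right-hand side of the drawing shows what must change. C1-C2 forms and N6-C7 forms, two new bonds that close a ring of five atoms: C1, N8, N6, C7 and C2. C1-N8 drops to a single bond. C2-C7, a triple bond on the left, is a double bond on the right. In the ring, C1 has four single bonds, to the methyl group, the ethyl group, N8 and C2. C7 has its hydrogen and is bonded to N6. The formal charges drawn on N8 and N6 are gone, and the two nitrogen atoms are joined by a double bond.

To follow the path, unless something else is named, barriers are counted from the complex of the two partners and given in electronic energy, in the gas phase, at B3LYP-D3(BJ)/def2-SVP. In what comes, charges are IAO charges and bond orders are Wiberg bond orders in the IAO basis.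

The distances to watch are C1-C2 and N6-C7. 24% of the way along the stretch of the path in which the bonds change, the electronic energy at B3LYP-D3(BJ)/def2-SVP in the gas phase lies 12.8 kcal/mol above the complex of the two partners; C1-C2 measures 2.40 Å (bond order 0.19), N6-C7 measures 2.36 Å (0.19).

Where does the transition state lie? The transition state lies at 32% of the stretch of the path in which the bonds change.

How far have the bond changes come there? Judged by how far the bond changes have come at the transition state, 25% on average (under 40% early, over 60% late), the transition state is early; the per cent of the stretch says where it lies on the way, which is another measure.

How high is the barrier? The calculation gives a barrier that comes to 13.5 kcal/mol in electronic energy above the complex of the two partners at B3LYP-D3(BJ)/def2-SVP in the gas phase. Right beside it stands a barrier that comes to 15.0 kcal/mol in electronic energy above the complex of the two partners at ωB97M-V/def2-TZVP//B3LYP-D3(BJ)/def2-SVP in the gas phase.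

Along the path the bonds change in one stage.

Once more the atoms to look at are C1, C2, N6 and C7. 98% of the way along the stretch of the path in which the bonds change, the electronic energy at B3LYP-D3(BJ)/def2-SVP in the gas phase lies 40.9 kcal/mol below the complex of the two partners; C1-C2 measures 1.60 Å (bond order 0.95), N6-C7 measures 1.55 Å (1.01).

The point at 98% of that stretch is not the path's end: its energy stands 12.6 kcal/mol above the minimum at the product end of the path. The step has a -53.5 kcal/mol reaction energy in electronic energy between the minima at the two ends of the path at B3LYP-D3(BJ)/def2-SVP in the gas phase.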